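`N#C[C@@H:9](CN)[OH:1]`

What happens in this step, bond by bond, and what does its barrier come to?

Start with the ring of atoms in which the bonds change: at the saddle point the reacting atoms C9, H9, H1 and O1 form a ring of four atoms, in the reaction `N#C[C@@H:9](CN)[OH:1]>>[H][H].N#C[C:9](CN)=[O:1]`. A hydrogen-hydrogen bond forms, a carbon-hydrogen bond breaks, a hydrogen-oxygen bond breaks and a carbon-oxygen single bond becomes a double bond: this step and the other members of its class, steps that start from one molecule, taken from two public data sets and computed anew, share this pattern of bonds. Membership goes by the changing bonds and by which of them share an atom, not by what else the molecule bears; the largest member has 9 non-hydrogen atoms.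

Now read the reactant, `N#C[C@H:9]([OH:1])CN`, from left to right. It opens with a cyano group, a carbon triple-bonded to a nitrogen, and that carbon is joined to C9. C9 also carries an aminomethyl group, a methylene carbon with a primary amino group on it. The two remaining neighbours of C9 are the hydrogen H9 and the hydroxyl oxygen O1, and H1 is the hydrogen of that hydroxyl group. With four different groups on it, C9 is a stereocentre as drawn. The molecule is neutral, with no formal charge on any atom.

Two bonds break, and both end at a hydrogen: C9-H9 breaks and O1-H1 breaks. H9-H1 forms, the new bond between those two hydrogens. C9-O1 rises to a double bond. The product side holds a hydrogen molecule, `[H][H]`, and a ketone, `N#C[C:9](=[O:1])CN`, in which C9 has three neighbours and O1 is a carbonyl oxygen.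

Both barriers count from the minimum at the reactant end of the path, at B3LYP-D3(BJ)/def2-SVP, with geometries and harmonic frequencies of that level, as an ideal gas at 298.15 K and 1 atm; in this class one molecule passes through the saddle point. To reach a free energy of activation the electronic barrier is corrected for zero-point energy, for thermal enthalpy and, through minus the temperature times its change, for entropy. In free energy the barrier of this step reads 84.9 kcal/mol, in electronic energy 90.8 kcal/mol: they differ by the correction, -5.9 kcal/mol. Over 102 counted steps of the class: a median correction of -5.9 kcal/mol, -6.9 kcal/mol to -5.4 kcal/mol for four in five; this step's correction lies inside that range. With only the electronic barrier of a further step in hand: take off 5.9 kcal/mol, keep 1.0 kcal/mol as margin; at least four of five counted steps lay inside. 90.8 kcal/mol less 5.9 kcal/mol leaves 84.9 kcal/mol; computed: 84.9 kcal/mol; the gap, 0.0 kcal/mol, lies inside the margin.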